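B: On the way from `C=COC/C=C/c1ccoc1` to `C=C[C@@H](CC=O)c1ccoc1`, which shape of the reacting ring has the lower barrier, the boat or the chair, and what at the transition state goes with that gap?

A: Start with the atoms as drawn. The reaction is `c1cc(/[CH:1]=[CH:2]/[CH2:3][O:8][CH:9]=[CH2:4])co1>>c1cc([C@H:1]([CH2:4][CH:9]=[O:8])[CH:2]=[CH2:3])co1`. In the reactant, C1 carries the furan ring and is double-bonded to C2. C3 is the methylene carbon that joins this alkene to O8. O8 holds the vinyl group, with C9 bonded to oxygen and C4 at the terminal end.

B: And in the product?

A: C1 is bonded to the furan ring, to C2 and to C4. C2 and C3 make a terminal alkene, and C9 and O8 make the aldehyde group at the end of the chain. C1 is now a stereocentre.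

B: Which bonds have to change to get there?

A: C4-C1 forms and O8-C3 breaks. C9-O8 rises to a double bond, and C3-C2 rises to a double bond. C4-C9 drops to a single bond. C2-C1 drops to a single bond. That makes one bond formed, one broken and four changing their order.

B: Does any bond of the furan ring take part?

A: None of them is on the list. The reacting atoms run C1, C2, C3, O8, C9, C4 and back to C1, a ring of six atoms at the transition state.

B: Then where is the fork, if both paths change the same bonds?

A: It lies in the name of the shape. One path goes through a boat and the other through a chair. Both lead to the same drawn product, with the same configuration at C1.

B: Then two questions stay open. How high is each barrier, and how do the two transition states differ? Begin with the geometry. How long are the forming and the breaking bond?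

A: The optimised boat structure has lengths of 2.47 Å for C4-C1 and 2.07 Å for O8-C3 at the boat transition state. The optimised chair structure has lengths of 2.39 Å for C4-C1 and 2.01 Å for O8-C3 at the chair transition state.

B: How far has each bond come on its way from reactant to product?

A: For that we need a scale: bond orders are Wiberg bond orders in the IAO basis, at B3LYP-D3(BJ)/def2-SVP. In the boat, C4-C1 has made 28% of its change in bond order at the boat transition state, and O8-C3 has made 66% of its change in bond order. In the chair, C4-C1 has made 30% of its change in bond order at the chair transition state, and O8-C3 has made 61% of its change in bond order.

B: Which of the two bonds has gone further on each path?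

A: O8-C3 is further along than C4-C1 at the boat transition state, and O8-C3 is further along than C4-C1 at the chair transition state.

B: Where along the path does each transition state stand?

A: In the calculation, the transition state is central in both paths.

B: Now the energies. What does the reaction as a whole come to on each path?

A: One convention to begin with: energies are given in electronic energy at ωB97M-V/def2-TZVP//B3LYP-D3(BJ)/def2-SVP in the gas phase, unless something else is named, and a barrier is counted from the reactant at its lowest located minimum. The two paths join the same two structures. The reaction energy in electronic energy between the separate, relaxed molecules of the two sides at ωB97M-V/def2-TZVP//B3LYP-D3(BJ)/def2-SVP in the gas phase on the boat path, -13.0 kcal/mol, and that on the chair path, -13.0 kcal/mol, are about the same.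

B: And the barriers, boat and chair?

A: From the boat path to the chair path the barrier in electronic energy above the reactant at its lowest located minimum at ωB97M-V/def2-TZVP//B3LYP-D3(BJ)/def2-SVP in the gas phase goes down by 4.2 kcal/mol, from 38.1 kcal/mol to 33.9 kcal/mol. With these two barriers, the chair path is favoured over the boat path, of the paths computed.

B: And at the level used for the geometry?

A: There, the barrier in electronic energy above the reactant at its lowest located minimum at B3LYP-D3(BJ)/def2-SVP in the gas phase on the boat path, 31.5 kcal/mol, is higher than that on the chair path, 28.5 kcal/mol.

B: Back to the two transition states, one bond at a time. What about the bond that forms?

A: C4-C1 at the boat transition state, 2.47 Å, is longer than that bond at the chair transition state, 2.39 Å. As for its progress, the share of its change in bond order that C4-C1 has made at the boat transition state, 28%, and that at the chair transition state, 30%, are about the same.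

B: And the bond that breaks?

A: O8-C3 at the chair transition state, 2.01 Å, is shorter than that bond at the boat transition state, 2.07 Å.

B: Does the barrier go along with the O8-C3 distance at the transition state?

A: In this pair the lower barrier in electronic energy above the reactant at its lowest located minimum at ωB97M-V/def2-TZVP//B3LYP-D3(BJ)/def2-SVP in the gas phase goes with the shorter O8-C3 distance at the transition state.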